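The groups on and next to the reacting atoms can be read straight from the reaction as drawn: `Fc1cccc([C:6]([CH:8]=[C:3]=[O:9])=[O:2])c1.C[C:4](C(F)(F)F)=[O:10]>>C[C@:4]1(C(F)(F)F)[O:2][C:6](c2cccc(F)c2)=[CH:8][C:3](=[O:9])[O:10]1`. As drawn, from left to right, this step is a [4+2] cycloaddition of an alpha-oxoketene with a carbonyl compound to a 1,3-dioxin-4-one.

What sits on the reacting atoms of the ketene? C6 is a carbonyl carbon: it carries O2, a phenyl ring with a fluorine at its meta position, and C8. C8 bears one hydrogen and joins C6 to C3. C3 is the ketene carbon, with one double bond to C8 and another to O9.

What sits on the reacting atoms of the ketone? C4 is its carbonyl carbon, double-bonded to O10, and it bears a methyl group and a trifluoromethyl group. It carries no hydrogen.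

Which atoms join across the two molecules? Two bonds form, O2-C4 and C3-O10. The ketene supplies the four-atom chain O2, C6, C8, C3, and the ketone supplies the two atoms C4 and O10. Each end of the chain meets one end of the carbonyl group: O2 bonds to C4, and C3 bonds to O10.

What becomes of the double bonds? O2-C6 drops to a single bond, and so do C8-C3 and C4-O10. C6-C8 rises to a double bond.

What is new in the product? It holds a six-membered ring with two oxygens in it, O2 and O10, both on C4. C4 now bears four different groups and is drawn with one configuration. C3 stands in the ring as an ester carbon bearing O9, and the fluorophenyl ring stays on C6.

Geometries from B3LYP-D3(BJ)/def2-SVP; on them electronic energies in the gas phase, barriers from the complex of the two partners. From the separated molecules this step's barrier at B3LYP-D3(BJ)/def2-SVP reads -4.3 kcal/mol: the minus sign means that the saddle point lies below them; they first bind to a complex 9.5 kcal/mol below them, and from that complex the barriers here are counted. The depth of the complex is no sharp number here: in a double-zeta basis close partners borrow each other's basis functions, and that lowers both the complex and the transition state by a few kcal/mol against the separated molecules.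

The barrier of this step: 5.2 kcal/mol at B3LYP-D3(BJ)/def2-SVP; 9.0 kcal/mol at ωB97M-V/def2-TZVP; the move, +3.8 kcal/mol. Of its class 248 steps are computed alike: for them that move has a median of +3.2 kcal/mol, and eight of ten lie between +2.1 kcal/mol and +3.8 kcal/mol: this step lies at the upper edge of that span. Add the class's median to a barrier at B3LYP-D3(BJ)/def2-SVP: in eight of ten or more of these steps the sum lay within 1.1 kcal/mol of the barrier at ωB97M-V/def2-TZVP; on a next step of the class allow for as much. For this step too the sum came within the allowance: 8.4 kcal/mol, 0.6 kcal/mol from its barrier at ωB97M-V/def2-TZVP; without the median added the miss is 3.8 kcal/mol; this step is itself among the 248 steps counted.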